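The molecule `CC(C)(C)[S:7][O:4][CH2:8][C:3]#[C:2]c1ccco1` carries a tert-butyl group on sulfur S7. S7 is bonded to oxygen O4, O4 sits on the methylene carbon C8, and C8 is joined to the alkyne carbons C3 and C2, with a 2-furyl ring on C2. Its partner `CC(C)(C)[S:7][O:4][CH2:8][C:3]#[C:2]C(F)(F)F` has the same chain and a trifluoromethyl group on C2 in place of the ring. Drawn for the 2-furyl member, the step is `CC(C)(C)[S:7][O:4][CH2:8][C:3]#[C:2]c1ccco1>>CC(C)(C)[S@@:7](=[O:4])[C:2](c1ccco1)=[C:3]=[CH2:8]`. C2-S7 forms and C8-O4 breaks. O4-S7 rises to a double bond, as does C3-C8. The one change in the structure therefore sits on an atom that gains a bond.

The forecaster reasoned that the attacking sulfur lone pair would give C2 partial negative character. The forecaster argued that a group pulling electrons out of C2 should make the alkyne a better acceptor for sulfur. The trifluoromethyl group was expected to do this through its inductive pull, with no conjugation to lose when the triple bond gives way to the allene. The 2-furyl ring was expected to donate into the alkyne and leave C2 less willing to take on negative character. The forecaster reasoned that conjugation would stabilize the starting alkyne and that part of it would be disrupted as C2 rehybridizes. The forecaster concluded that the trifluoromethyl member would have the lower barrier, and that a clear gap would separate the two.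

Here the level is ωB97M-V/def2-TZVP//B3LYP-D3(BJ)/def2-SVP in the gas phase, energies are told in electronic energy and a barrier is measured from the minimum at the reactant end of the path, save where something else is named. On the direction of the effect, the blind forecast that the trifluoromethyl member would have the lower barrier holds: the barrier in electronic energy above the minimum at the reactant end of the path at ωB97M-V/def2-TZVP//B3LYP-D3(BJ)/def2-SVP in the gas phase for the trifluoromethyl member, 13.3 kcal/mol, is lower than that for the 2-furyl member, 21.1 kcal/mol. The blind forecast of 2.5 kcal/mol for the gap by which the trifluoromethyl member would lie below the other, both barriers taken in electronic energy above the minimum at the reactant end of the path at ωB97M-V/def2-TZVP//B3LYP-D3(BJ)/def2-SVP in the gas phase, came out 5.3 kcal/mol too small. Set directly side by side, the barrier in electronic energy above the minimum at the reactant end of the path at ωB97M-V/def2-TZVP//B3LYP-D3(BJ)/def2-SVP in the gas phase of the 2-furyl member lies 7.8 kcal/mol above that of the trifluoromethyl member.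

Attention now turns to the two transition states. By bond order is meant the Wiberg bond order in the IAO basis, by charge the IAO charge, at B3LYP-D3(BJ)/def2-SVP. The group stands on C2, and the bond to ask about next is the new one, C2-S7. C2-S7 at the transition state of the trifluoromethyl member, 1.99 Å, is shorter than that bond at the transition state of the 2-furyl member, 2.34 Å. At the carbon that receives sulfur, the charge on C2 at the transition state of the 2-furyl member, -0.09 e, is more positive than that at the transition state of the trifluoromethyl member, -0.23 e. At the other end of the new bond, the charge on S7 at the transition state of the trifluoromethyl member, 0.79 e, is more positive than that at the transition state of the 2-furyl member, 0.64 e.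

The bond that breaks is C8-O4, and C8 lies two bonds away from C2. C8-O4 at the transition state of the trifluoromethyl member, 1.74 Å, is shorter than that bond at the transition state of the 2-furyl member, 1.90 Å. At its carbon, the charge on C8 at the transition state of the 2-furyl member, -0.14 e, is more negative than that at the transition state of the trifluoromethyl member, -0.10 e. At its oxygen, the charge on O4 at the transition state of the trifluoromethyl member, -0.64 e, and that at the transition state of the 2-furyl member, -0.65 e, are about the same.

How evenly do the two bonds change in each member? C2-S7 is further along than C8-O4 at the transition state of the trifluoromethyl member, and at the transition state of the 2-furyl member, C8-O4 and C2-S7 are about equally far along. As for the place of the saddle point on the path, the transition state of the trifluoromethyl member is late, and the transition state of the 2-furyl member is central. The path ends at the allene, and here the reaction energy in electronic energy between the minima at the two ends of the path at ωB97M-V/def2-TZVP//B3LYP-D3(BJ)/def2-SVP in the gas phase for the trifluoromethyl member, -6.5 kcal/mol, is lower than that for the 2-furyl member, -3.2 kcal/mol.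

Does the C8-O4 distance at the transition state go along with the barrier here?

In this pair the lower barrier in electronic energy above the minimum at the reactant end of the path at ωB97M-V/def2-TZVP//B3LYP-D3(BJ)/def2-SVP in the gas phase goes with the shorter C8-O4 distance at the transition state.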